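Which bonds change when this anion rearranges, and how high is the climb?

Begin with the labelled reactant, `c1cc[c:7]([CH-:5][O:2][CH2:1][CH:6]=[CH2:4])nc1`. C5 carries the formal negative charge and one hydrogen. Its other two neighbours are the ether oxygen O2 and C7, a carbon of the pyridine ring that sits next to the ring nitrogen. From O2 a methylene carbon, C1, leads to C6, and C6 is double-bonded to the terminal carbon C4.

Set beside it the product, `c1cc[c:7]([C@H:5]([CH2:4][CH:6]=[CH2:1])[O-:2])nc1`. C4 is now bonded to C5, O2 has parted from C1 and carries the negative charge, and the double bond has moved along the chain. So C4-C5 forms and C1-O2 breaks in the same step, while C6-C1 rises to a double bond and C4-C6 drops to a single bond.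

The step drawn here, read from left to right, is a [2,3]-Wittig rearrangement.

From the structures alone, one would expect the pyridine ring to delocalise the charge on C5 and hold the carbanion back. The forecaster reasoned that this delocalisation would raise the barrier. The forecaster reasoned that the breaking C1-O2 bond should be stretched well past its equilibrium length at the transition state. The forecaster thought that C4-C5 should still be long there, since it joins a delocalised anion to an unactivated alkene end. The forecaster concluded that the stretched carbon-oxygen bond would have given up its bonding faster than the new carbon-carbon contact gained its own, and that C1-O2 should be further along than C4-C5.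

Now to the saddle point itself. The optimised structure has C4-C5 at 2.91 Å and C1-O2 at 1.77 Å at the transition state. For scale, the path starts from C1-O2 at 1.43 Å at the reactant end of the path and finishes with C4-C5 at 1.58 Å at the product end of the path. The blind forecast of 2.25 Å for C4-C5 at the transition state came out 0.66 Å too short. Turning to the carbon-oxygen bond, the forecast of 2.02 Å for C1-O2 came out 0.25 Å too long.

Bond orders are Wiberg bond orders in the IAO basis and charges are IAO charges, at B3LYP-D3(BJ)/def2-SVP. How far has each bond come? The two reacting bonds show a C4-C5 bond order of 0.12 at the transition state and a C1-O2 bond order of 0.59. C4-C5 stands at 11% of its change in bond order, and C1-O2 stands at 39% of its change in bond order. The blind forecast that C1-O2 would be further along than C4-C5 at the transition state holds: at the transition state, C4-C5 is less advanced than C1-O2. Along the chain, the calculation has a C6-C1 bond order of 1.23 at the transition state and a C4-C6 bond order of 1.69. The link from C5 into the ring shows a C5-C7 bond order of 1.32. On average the two forming and breaking bonds stand at 25% of their change in bond order, with a synchronicity of 0.44 at the transition state. The transition state is early.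

That leaves the energies. Energies are given in enthalpy at PBE0-D3(BJ)/def2-TZVP//B3LYP-D3(BJ)/def2-SVP in the gas phase, unless something else is named, and a barrier is counted from the reactant at its lowest located minimum. For the climb, the calculation gives a barrier in enthalpy above the reactant at its lowest located minimum at PBE0-D3(BJ)/def2-TZVP//B3LYP-D3(BJ)/def2-SVP in the gas phase that comes to 7.1 kcal/mol. The blind forecast of 13.0 kcal/mol for the barrier in enthalpy above the reactant at its lowest located minimum at PBE0-D3(BJ)/def2-TZVP//B3LYP-D3(BJ)/def2-SVP in the gas phase came out 5.9 kcal/mol too high. Where does the step end? It closes with a reaction energy in enthalpy between the separate, relaxed molecules of the two sides at PBE0-D3(BJ)/def2-TZVP//B3LYP-D3(BJ)/def2-SVP in the gas phase that comes to -19.8 kcal/mol.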